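The bonds to be made in `C1C[N+:1]([O-:4])=[CH:5]C1.c1coc(C[C:9]#[CH:8])n1>>c1coc(C[C:9]2=[CH:8][C@H:5]3CCC[N:1]3[O:4]2)n1` join the two molecules at two places: C5-C8 forms between the ring carbon C5 of one and the terminal alkyne carbon C8 of the other, and O4-C9 forms between the oxygen O4 and the inner alkyne carbon C9. No bond is drawn as broken outright: C5-N1 drops to a single bond, and C8-C9 goes from a triple to a double bond. One molecule is a cyclic nitrone: N1 stands in a ring of five atoms, carries a positive charge, bears the negatively charged O4, and is double-bonded to C5, which has one hydrogen; the other three ring atoms are methylene groups. The other molecule is a terminal alkyne: C8 bears one hydrogen, and C9 bears a methylene group leading to an oxazole ring, attached at the ring carbon between its oxygen and its nitrogen. New in the product is a ring of five atoms running through O4, C9, C8, C5 and N1; N1 is now neutral, and C5 is a stereocentre bearing one hydrogen.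

A card (the numbers of one class's reactions, counted together) of this reaction's class rests on 55 reactions that we have computed ourselves; each is, as drawn, a 1,3-dipolar cycloaddition of a nitrone to an alkyne; they all pair a nitrone with a terminal alkyne; for each the path counted is the one that bonds the substituted carbon of the alkyne to the oxygen end of the dipole. At ωB97M-V/def2-TZVP//B3LYP-D3(BJ)/def2-SVP in the gas phase, all energies are electronic; a barrier counts from the separated molecules. Half of the card's barriers lie under 10.6 kcal/mol, half over it; the middle eight tenths reach from 8.0 kcal/mol to 12.7 kcal/mol. The card checks itself: one member is left out and estimated by the median of the rest, and so each in turn; the mean miss is 1.5 kcal/mol, and for 67% of the members the estimate comes within two kcal/mol. Estimated from the other members alone, this reaction's barrier is 10.6 kcal/mol. Calculated, this reaction's barrier is 9.8 kcal/mol. Held against the range that eight in ten of the card's barriers fill, this barrier lies inside it. Estimate and calculation lie 0.8 kcal/mol apart, the estimate too high; on the mean the card errs by 1.5 kcal/mol, so this miss is the smaller. At the saddle point, in eight of ten of the card's reactions C5-C8 measures between 2.13 Å and 2.20 Å; the card's estimate is 2.16 Å, the calculated length 2.17 Å; in eight of ten of the card's reactions O4-C9 measures between 2.07 Å and 2.24 Å; the card's estimate is 2.16 Å, the calculated length 2.11 Å.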